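`CO[C:1]([O:6][CH2:5][C:7](c1ccccc1)=[CH2:9])=[S:8]>>CO[C:1](=[O:6])[S:8][CH2:9][C:7](c1ccccc1)=[CH2:5]`

`CO[C:1]([O:6][CH2:5][C:7]([Si](C)(C)C)=[CH2:9])=[S:8]>>CO[C:1](=[O:6])[S:8][CH2:9][C:7]([Si](C)(C)C)=[CH2:5]`

One class holds both reactions shown: taken from left to right as drawn, either one is a [3,3] rearrangement of an O-allylic thiono compound to the S-allylic thiolo compound, drawn as one step.

The phenyl member and the trimethylsilyl member share one frame: a methoxy group on C1, with O6 and S8 also bonded to C1, and a chain of three carbons, C5, C7 and C9, with C7 in the middle. On the left-hand side of each reaction, the chain is bonded to O6 through C5 and ends in a methylene group at C9, and S8 is the thiocarbonyl sulfur of C1. On the right-hand side, the chain is bonded to S8 through C9 and ends in a methylene group at C5, and O6 is the carbonyl oxygen of C1. The right-hand side has a new bond, S8-C9, and O6-C5 is lost. C1-O6 rises to a double bond, and S8-C1 drops to a single bond. C5-C7 rises to a double bond, and C7-C9 drops to a single bond. One group is changed from one member to the other: C7 carries a phenyl ring in the phenyl member and a trimethylsilyl group, bonded through silicon, in the trimethylsilyl member. On each side this group sits on C7, an atom with two chain bonds that change, next to C5 and C9, the carbons at which a bond to oxygen is lost and a bond to sulfur forms.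

The four reaction energies are electronic energies, computed for the gas phase; one definition serves both members: right-hand side less left-hand side, taken between the reactant and the product, each at its lowest located minimum; two reaction energies within 1.0 kcal/mol of each other are too close to call; otherwise the more negative one is named as the lower; structures are not part of the comparison: reactants and products are those optimised at B3LYP-D3(BJ)/def2-SVP for both levels.

The phenyl member has a reaction energy of -15.3 kcal/mol at B3LYP-D3(BJ)/def2-SVP, the trimethylsilyl member one of -14.2 kcal/mol; the phenyl member's reaction energy is the lower of the two, by 1.1 kcal/mol.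

The reaction energies at ωB97M-V/def2-TZVP are -16.6 kcal/mol (the phenyl member) and -14.8 kcal/mol (the trimethylsilyl member); the two differ by 1.8 kcal/mol, with the phenyl member the lower.

Run the trimethylsilyl member's reaction forwards and the phenyl member's backwards, on paper: the energy of that exchange is the trimethylsilyl member's reaction energy less the phenyl member's.

As the level changes, the phenyl member's reaction energy shifts by -1.3 kcal/mol, the trimethylsilyl member's by -0.6 kcal/mol; with its sign, the difference is +1.1 kcal/mol before and +1.8 kcal/mol after the change, 0.7 kcal/mol apart.

For 143 pairs from 121 reactions of the class, 0.4 kcal/mol is the median size of a difference's change, 1.5 kcal/mol that of a reaction energy's shift; in eight pairs out of ten the change is 0.7 kcal/mol or less; ranking is possible at B3LYP-D3(BJ)/def2-SVP for 64 pairs: at ωB97M-V/def2-TZVP the ranking comes out the same in 50, opposite in none, too close to call in 14; that count includes this pair.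

For one more pair from the class, take the difference at ωB97M-V/def2-TZVP to be its value at B3LYP-D3(BJ)/def2-SVP: within 0.7 kcal/mol of that value eight times out of ten; in 50 of the 64 ranked pairs the lower member stays the same; for a single reaction energy the median shift is 1.5 kcal/mol, two times the difference's 0.4 kcal/mol or more; the counts compare one setting with the other and give no verdict on either level.

This pair's own difference changes by 0.7 kcal/mol between the two settings, within the rule's 0.7 kcal/mol; at B3LYP-D3(BJ)/def2-SVP as at ωB97M-V/def2-TZVP, the lower reaction energy belongs to the phenyl member.

How often such an estimate holds was counted on some computed cases of the class; for further cases it may hold less often.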